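`CC(=O)[C:6]#[N+:9][O-:4].C[C:5]#[C:7]C=O`

What happens to the bonds C6-C5, O4-C7, N9-O4, C6-N9 and C5-C7 in `CC(=O)[C:6]#[N+:9][O-:4].C[C:5]#[C:7]C=O>>CC(=O)[c:6]1[n:9][o:4][c:7](C=O)[c:5]1C`, and what barrier does this step carry?

The step drawn here, read from left to right, is a 1,3-dipolar cycloaddition of a nitrile oxide to an alkyne.

Two bonds have to be made, C6-C5 and O4-C7, and each joins an atom of one molecule to an atom of the other. None of the five bonds is drawn as broken outright. The nitrile oxide `CC(=O)[C:6]#[N+:9][O-:4]` supplies a chain of three atoms: C6, N9 and O4. C6 is triply bonded to N9, N9 carries the formal positive charge, and O4 carries the formal negative charge. C6 also bears an acetyl group, attached through its carbonyl carbon. The alkyne `C[C:5]#[C:7]C=O` supplies two carbons, C5 and C7, joined by a triple bond. Its two ends differ: C5 bears a methyl group and C7 bears a formyl group. As drawn, the carbon end of the nitrile oxide, C6, bonds to the methyl-bearing C5, and its oxygen end, O4, bonds to the formyl-bearing C7. At the saddle point the reacting atoms C6, N9, O4, C7 and C5 form a ring of five atoms. With the bonds of the product drawn as localised, C6-N9 drops to a double bond and C5-C7 drops to a double bond, while N9-O4 is drawn as a single bond on both sides. The product `CC(=O)[c:6]1[n:9][o:4][c:7](C=O)[c:5]1C` is a neutral molecule with a new five-membered ring, closed by C6-C5 and O4-C7, and C6 now bears the acetyl group within that ring system.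

On geometries from B3LYP-D3(BJ)/def2-SVP throughout: electronic energies in the gas phase, with barriers from the separated molecules. This step's barrier reads 14.6 kcal/mol at B3LYP/def2-SVP and 8.1 kcal/mol at B3LYP-D3(BJ)/def2-SVP, a move by -6.5 kcal/mol. For that change the class's median is -6.7 kcal/mol over 107 steps computed alike; eight of ten lie between -8.5 kcal/mol and -5.2 kcal/mol; this step lies inside that span. What to allow for on a next step of this class computed alike: 1.8 kcal/mol around the barrier at B3LYP/def2-SVP with the class's median added, as in eight of ten or more of these steps. On this step itself 14.6 kcal/mol with the median added gives 7.9 kcal/mol, 0.2 kcal/mol from the 8.1 kcal/mol at B3LYP-D3(BJ)/def2-SVP: within that allowance.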